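In `C/[N:8]=[N+:2](\C)[N-:6]C.c1csc([C:7]#[CH:5])c1>>C[N:8]1[N:2](C)[N:6](C)[C:7](c2cccs2)=[CH:5]1` two bonds have to be made, N8-C5 and N6-C7, and beside them stand N8-N2 and C5-C7, which lose bond order as drawn. The step drawn here, read from left to right, is a 1,3-dipolar cycloaddition of an azimine to an alkyne.

What does the azimine look like as drawn? In `C/[N:8]=[N+:2](\C)[N-:6]C` the chain runs N8, N2, N6, and each of the three nitrogens bears one methyl group. N8 is joined to N2 by a double bond, and N2 to N6 by a single bond. N2 carries the formal positive charge and N6 the formal negative charge, so the molecule as a whole is neutral.

And the alkyne? In `[CH:5]#[C:7]c1cccs1` the triple bond C5-C7 stands at the end of the molecule. C5 is the terminal carbon and bears one hydrogen. C7 bears a thiophene ring, attached through the ring carbon next to sulfur.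

Which atom goes to which? N8, the chain end with the double bond, joins C5, the carbon with the hydrogen. N6, the chain end with the negative charge, joins C7, the carbon with the thiophene ring.

Does any bond break? None does as drawn. N8-N2 drops to a single bond, and C5-C7 drops to a double bond. N2-N6 is drawn as a single bond on both sides.

What is new in the product? `C[N:8]1[CH:5]=[C:7](c2cccs2)[N:6](C)[N:2]1C` has a ring of five atoms, three nitrogens in a row and two carbons. All three nitrogens are neutral and keep their methyl groups. C5 now bears N8, and C7 bears N6 beside its thiophene ring.

Both barriers are electronic energies in the gas phase, counted from the separated molecules, on geometries from B3LYP-D3(BJ)/def2-SVP. 24.7 kcal/mol at M06-2X/def2-TZVP, 24.9 kcal/mol at ωB97M-V/def2-TZVP: this step's barrier moves by +0.2 kcal/mol between the two. That move has a median of -0.9 kcal/mol in its class (255 steps computed alike) and runs from -1.7 kcal/mol to -0.2 kcal/mol in eight of ten: this step lies over the upper end of that span. For a next step of this class computed alike: add the class's median to the barrier at M06-2X/def2-TZVP and allow for 0.8 kcal/mol: so near the sum came to the barrier at ωB97M-V/def2-TZVP in eight of ten or more of these steps. This step's own sum, 23.8 kcal/mol, misses its barrier at ωB97M-V/def2-TZVP by 1.1 kcal/mol: more than the allowance.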